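Here is the step for today: `CC(=O)[N-:1]/[N+:4](C)=[N:3]/C.N#CC[C:5]#[CH:2]>>CC(=O)[N:1]1[N:4](C)[N:3](C)[C:5](CC#N)=[CH:2]1`. Before any energy, read the groups off the drawing. N1 carries an acetyl group and the formal negative charge. Its neighbour N4 carries a methyl group and the formal positive charge, and N3, joined to N4 by a double bond, carries the second methyl group. What about the alkyne? C5 bears a methylene group that ends in a cyano group, and C2, the terminal carbon, bears a hydrogen.

Which bonds have to form? Two of them: N3-C5 and N1-C2. N3-N4 drops to a single bond, and C5-C2, drawn triple on the left, stands double on the right. Count the product ring yourself: N1, N4, N3, C5 and C2 make five members. As drawn, from left to right, this step is a 1,3-dipolar cycloaddition of an azimine to an alkyne.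

The saddle point of this step and the minima on both sides were optimised at B3LYP-D3(BJ)/def2-SVP, and every other level you meet today is a single point on those geometries. One convention before we use any energy: the level is B3LYP-D3(BJ)/def2-SVP in the gas phase, the energies are given in electronic energy and a barrier is counted from the separated molecules, unless something else is named. Now the open questions. How high is this barrier? What does a move to B3LYP-D3(BJ)/def2-TZVP do to it, and what does a move to PBE0-D3(BJ)/def2-TZVP do? How large is the reaction energy at each of the three levels?

Take the shifts before the barriers themselves. Begin with the move that changes the basis set alone. In electronic energy in the gas phase, the change from B3LYP-D3(BJ)/def2-SVP to B3LYP-D3(BJ)/def2-TZVP//B3LYP-D3(BJ)/def2-SVP raises the barrier, counted from the separated molecules, by 5.2 kcal/mol. Now change the functional as well. In electronic energy in the gas phase, the change from B3LYP-D3(BJ)/def2-SVP to PBE0-D3(BJ)/def2-TZVP//B3LYP-D3(BJ)/def2-SVP raises the barrier, counted from the separated molecules, by 3.5 kcal/mol.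

And the barriers, in that same order of levels? The barrier in electronic energy above the separated molecules in the gas phase, always with the saddle point and the minima on both sides as optimised at B3LYP-D3(BJ)/def2-SVP, comes to 6.0 kcal/mol at B3LYP-D3(BJ)/def2-SVP, 11.2 kcal/mol at B3LYP-D3(BJ)/def2-TZVP and 9.5 kcal/mol at PBE0-D3(BJ)/def2-TZVP.

Now the two ends of the path, level by level. What do you get for the whole step at the level of the geometry? The calculation arrives at a -69.3 kcal/mol reaction energy at B3LYP-D3(BJ)/def2-SVP in the gas phase, in electronic energy, between the separate, relaxed molecules of the two sides. On the same minima, the next single point gives a -59.8 kcal/mol reaction energy at B3LYP-D3(BJ)/def2-TZVP//B3LYP-D3(BJ)/def2-SVP in the gas phase, in electronic energy, between the separate, relaxed molecules of the two sides. The remaining level gives a -69.4 kcal/mol reaction energy at PBE0-D3(BJ)/def2-TZVP//B3LYP-D3(BJ)/def2-SVP in the gas phase, in electronic energy, between the separate, relaxed molecules of the two sides.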